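`c1ccc([C:2]#[N+:3][S-:1])cc1` has two unlike end atoms: C2 carries the phenyl group and is bonded to N3, which bears the formal positive charge, and S1 on the far side of N3 bears the formal negative charge. `C[C:5](c1ccco1)=[CH2:6]` has a double bond between two unlike carbons: C5 carries a methyl group and a furan ring, and C6 is a bare methylene end. Each end of the first molecule can bond to each end of the second, so the reaction has a fork. The substituted carbon at carbon path is drawn as `c1ccc([C:2]#[N+:3][S-:1])cc1.C[C:5](c1ccco1)=[CH2:6]>>C[C@:5]1(c2ccco2)[C:2](c2ccccc2)=[N:3][S:1][CH2:6]1`: C2-C5 and S1-C6 form. The substituted carbon at sulfur path is drawn as `c1ccc([C:2]#[N+:3][S-:1])cc1.C[C:5](c1ccco1)=[CH2:6]>>C[C@:5]1(c2ccco2)[S:1][N:3]=[C:2](c2ccccc2)[CH2:6]1`: C2-C6 and S1-C5 form. On both paths C5-C6 drops to a single bond and C2-N3 drops from a triple to a double bond. Each product is a five-membered ring holding one sulfur and one nitrogen atom, with the methyl group and the furan ring on one quaternary carbon. The two products differ in what stands next to that quaternary carbon: the phenyl-bearing carbon in one, sulfur in the other.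

The forecaster reasoned that the methyl group and the furan ring would push electron density into the double bond. It reasoned that the filled orbital of the alkene would lean toward C6 and that the empty orbital of the other molecule would lie mainly on C2. Matching these orbitals should pair C2 with C6 and should leave S1 for C5. The forecaster thought that a carbon-carbon bond at C6 would form more tightly and would leave positive or radical character on C5, where both groups should stabilise it. A long carbon-sulfur bond should accommodate a doubly substituted carbon better than a short carbon-carbon bond would. Placing the furan ring beside the phenyl group on adjacent ring carbons should count against the other path. The forecaster expected that the substituted carbon at sulfur path would have the lower barrier. The forecaster judged that the gap between the barriers could be estimated from these arguments.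

The level is ωB97M-V/def2-TZVP//B3LYP-D3(BJ)/def2-SVP in the gas phase, the energies are given in electronic energy and a barrier is counted from the separated molecules, unless something else is named. Turning to the order of the two barriers, the blind forecast that the substituted carbon at sulfur path would have the lower barrier does not hold: the barrier in electronic energy above the separated molecules at ωB97M-V/def2-TZVP//B3LYP-D3(BJ)/def2-SVP in the gas phase on the substituted carbon at carbon path, 9.5 kcal/mol, is lower than that on the substituted carbon at sulfur path, 11.3 kcal/mol. The blind forecast of 3.0 kcal/mol for the gap by which the substituted carbon at sulfur path would lie below the other, both barriers taken in electronic energy above the separated molecules at ωB97M-V/def2-TZVP//B3LYP-D3(BJ)/def2-SVP in the gas phase, came out 4.8 kcal/mol too large.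

The transition states can now be taken in turn. Charges are IAO charges and bond orders are Wiberg bond orders in the IAO basis, at B3LYP-D3(BJ)/def2-SVP. C2-C5 stands at 28% of its change in bond order at the transition state of the substituted carbon at carbon path, and S1-C6 stands at 40% of its change in bond order. At the other saddle point, C2-C6 stands at 30% of its change in bond order at the transition state of the substituted carbon at sulfur path, and S1-C5 stands at 18% of its change in bond order. The transition state is early in both paths.

With the two barriers side by side, the substituted carbon at carbon path is favoured over the substituted carbon at sulfur path, of the paths computed: the barrier in electronic energy above the separated molecules at ωB97M-V/def2-TZVP//B3LYP-D3(BJ)/def2-SVP in the gas phase of the substituted carbon at sulfur path lies 1.8 kcal/mol above that of the substituted carbon at carbon path. The two levels tried name different paths on this comparison. The barrier in electronic energy above the separated molecules at B3LYP-D3(BJ)/def2-SVP in the gas phase on the substituted carbon at carbon path, 6.5 kcal/mol, is higher than that on the substituted carbon at sulfur path, 5.1 kcal/mol. The products of the two paths can be compared as well. The reaction energy in electronic energy between the separate, relaxed molecules of the two sides at ωB97M-V/def2-TZVP//B3LYP-D3(BJ)/def2-SVP in the gas phase on the substituted carbon at carbon path, -46.8 kcal/mol, and that on the substituted carbon at sulfur path, -47.7 kcal/mol, are about the same.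

The charges at the two saddle points come last, beginning with the phenyl-bearing carbon. The charge on C2 at the transition state of the substituted carbon at carbon path, 0.11 e, and that at the transition state of the substituted carbon at sulfur path, 0.11 e, are about the same. The alkene carbon that meets C2 carries -0.03 e on C5 at the transition state of the substituted carbon at carbon path and -0.32 e on C6 at the transition state of the substituted carbon at sulfur path. The alkene carbon that meets S1 carries -0.28 e on C6 at the transition state of the substituted carbon at carbon path and 0.04 e on C5 at the transition state of the substituted carbon at sulfur path. The charge on S1 at the transition state of the substituted carbon at sulfur path, -0.01 e, is more negative than that at the transition state of the substituted carbon at carbon path, 0.08 e. How does the barrier go with the charge on S1 at the transition state? In this pair the lower barrier in electronic energy above the separated molecules at ωB97M-V/def2-TZVP//B3LYP-D3(BJ)/def2-SVP in the gas phase goes with the more positive charge on S1 at the transition state.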